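Start with what the drawing itself shows: `COC(OC)[C:2]1([N+:4](=[O:3])[O-:9])CCC[CH2:7]1>>COC(OC)[C:2]1=[CH:7]CCC1.[N:4](=[O:3])[OH:9]`. The left-hand molecule holds a ring of five carbons. On C2 sit two groups: the nitro group, built from N4, O3 and O9, and a carbon that bears two methoxy groups. The ring neighbour C7 carries H7. Reading across the arrow, two bonds break and one forms: C2-N4 breaks, H7-C7 breaks, and H7-O9 forms. C7-C2 rises to a double bond in the ring of the alkene product. As drawn, from left to right, this step is a five-centre loss of nitrous acid from a nitroalkane.

What has to be known before any height can be trusted? The structures behind it, to begin with. The saddle point and the minima on both sides were optimised at B3LYP-D3(BJ)/def2-SVP in the gas phase, and every other level here is a single point on those geometries. That leaves two open questions. How high is the saddle point above the reactant? And how much does that figure depend on the level that is named beside it? A figure needs its terms: unless something else is named, an energy here is an electronic energy at B3LYP-D3(BJ)/def2-SVP in the gas phase and a barrier is counted from the reactant at its lowest located minimum.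

Take the levels one at a time, and ask for the shift before the height. What happens at B3LYP/6-31G(d)? With B3LYP-D3(BJ)/def2-SVP as the reference, B3LYP/6-31G(d)//B3LYP-D3(BJ)/def2-SVP gives a barrier, counted from the reactant at its lowest located minimum, that is 1.6 kcal/mol higher, in electronic energy in the gas phase. The next name to test is PBE0-D3(BJ)/def2-SVP. With B3LYP-D3(BJ)/def2-SVP as the reference, PBE0-D3(BJ)/def2-SVP//B3LYP-D3(BJ)/def2-SVP gives a barrier, counted from the reactant at its lowest located minimum, that is 3.4 kcal/mol higher, in electronic energy in the gas phase. Now the same name with the other basis set, PBE0-D3(BJ)/def2-TZVP. With B3LYP-D3(BJ)/def2-SVP as the reference, PBE0-D3(BJ)/def2-TZVP//B3LYP-D3(BJ)/def2-SVP gives a barrier, counted from the reactant at its lowest located minimum, that is 1.6 kcal/mol higher, in electronic energy in the gas phase. Two levels remain. What of ωB97M-V/def2-TZVP? With B3LYP-D3(BJ)/def2-SVP as the reference, ωB97M-V/def2-TZVP//B3LYP-D3(BJ)/def2-SVP gives a barrier, counted from the reactant at its lowest located minimum, that is 3.7 kcal/mol higher, in electronic energy in the gas phase. And ωB97X-D/def2-SVP? With B3LYP-D3(BJ)/def2-SVP as the reference, ωB97X-D/def2-SVP//B3LYP-D3(BJ)/def2-SVP gives a barrier, counted from the reactant at its lowest located minimum, that is 5.2 kcal/mol higher, in electronic energy in the gas phase.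

A shift says nothing of the height it belongs to, and the sceptic still has to ask for that height. To which barriers do these shifts belong? The barrier in electronic energy above the reactant at its lowest located minimum in the gas phase, always with the saddle point and the minima on both sides as optimised at B3LYP-D3(BJ)/def2-SVP, comes to 42.1 kcal/mol at B3LYP-D3(BJ)/def2-SVP, 43.7 kcal/mol at B3LYP/6-31G(d), 45.5 kcal/mol at PBE0-D3(BJ)/def2-SVP, 43.7 kcal/mol at PBE0-D3(BJ)/def2-TZVP, 45.8 kcal/mol at ωB97M-V/def2-TZVP and 47.3 kcal/mol at ωB97X-D/def2-SVP.

One more quantity remains to be checked: what lies in energy between the two sides of the arrow, with the alkene and the nitrous acid apart from each other? The calculation starts from a reaction energy of 25.9 kcal/mol at B3LYP-D3(BJ)/def2-SVP in the gas phase, in electronic energy, between the separate, relaxed molecules of the two sides. Beside it stands a reaction energy of 18.9 kcal/mol at B3LYP/6-31G(d)//B3LYP-D3(BJ)/def2-SVP in the gas phase, in electronic energy, between the separate, relaxed molecules of the two sides. The next two entries are a reaction energy of 30.6 kcal/mol at PBE0-D3(BJ)/def2-SVP//B3LYP-D3(BJ)/def2-SVP in the gas phase, in electronic energy, between the separate, relaxed molecules of the two sides and a reaction energy of 23.4 kcal/mol at PBE0-D3(BJ)/def2-TZVP//B3LYP-D3(BJ)/def2-SVP in the gas phase, in electronic energy, between the separate, relaxed molecules of the two sides. The remaining two are a reaction energy of 20.0 kcal/mol at ωB97M-V/def2-TZVP//B3LYP-D3(BJ)/def2-SVP in the gas phase, in electronic energy, between the separate, relaxed molecules of the two sides and a reaction energy of 27.9 kcal/mol at ωB97X-D/def2-SVP//B3LYP-D3(BJ)/def2-SVP in the gas phase, in electronic energy, between the separate, relaxed molecules of the two sides.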